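Let us start with what the forecaster has on the board: two structures, the list of bonds that change, the level and the medium, and a request for a barrier and a picture of the transition state. Every number of the calculation stays hidden from it. We write the two molecules side by side. Partner A is `C/[N:7]=[N+:3](/C)[O-:2]`, which bears O2, N3 and N7, and partner B is `[CH2:8]=[CH:6]C(=O)OC`, which bears C6 and C8.

In partner A, N7 carries a methyl group and is double-bonded to N3. N3 carries a second methyl group, the formal positive charge and O2, which has the formal negative charge. In partner B, C6 bears the ester group and is double-bonded to C8, a methylene end. Two bonds form, N7-C6 and O2-C8, and the product has a ring of five atoms: C6, N7, N3, O2 and C8. N7-N3 drops to a single bond, and C6-C8 drops to a single bond.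

The forecaster reasoned that no bond of the reactants would break. It reasoned that the step would be strongly exothermic, and it concluded that the transition state would be early. The forecaster reasoned that N7 should be a softer, more carbon-like partner than O2 and should profit from its alkyl group. It expected N7-C6 to be the more advanced of the two forming bonds at the transition state, and it expected O2-C8 to lag and stay long. The forecaster judged that partner A would be a modestly reactive dipole and partner B an activated alkene. It reasoned that the complex of the two partners would have some binding to give up on the way to the transition state. It expected a barrier of the kind such a pair would have, counted from that complex.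

Now we turn to the calculation. Along the path the bonds change in one stage, and the saddle point shows a single imaginary frequency of 521i cm-1. The reacting atoms form a ring of five atoms there, in an endo arrangement, with the ester carbonyl group s-cis to the C6-C8 double bond. We look at what the two forming bonds do in that mode. Of the stretching of the two forming bonds in the imaginary mode, N7-C6 makes up 39%, and of the stretching of the two forming bonds in the imaginary mode, O2-C8 makes up 61%.

Then we measure the distances, beginning on the nitrogen side. The optimised structure has N7-C6 at 2.14 Å at the transition state, against N7-C6 at 1.48 Å at the product end of the path. The blind forecast of 2.12 Å for N7-C6 at the transition state is 0.02 Å shorter than the calculated value and counts as a hit. On the oxygen side we find O2-C8 at 1.82 Å, against O2-C8 at 1.42 Å at the product end of the path. The blind forecast of 2.28 Å for O2-C8 at the transition state is 0.46 Å longer than the calculated value.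

How far have the bonds come at the saddle point? Bond orders are Wiberg bond orders in the IAO basis and charges are IAO charges, at B3LYP-D3(BJ)/def2-SVP. We write a bond order of 0.40 for N7-C6 at the transition state and a bond order of 0.55 for O2-C8 on the board. For the bonds already present in the partners we add a bond order of 1.35 for N7-N3, a bond order of 1.34 for C6-C8 and a bond order of 1.15 for N3-O2. N7-C6 stands at 41% of its change in bond order, and O2-C8 stands at 57% of its change in bond order. The blind forecast that N7-C6 would be the more advanced bond does not hold: O2-C8 is ahead. On average the two forming bonds stand at 49% of their change in bond order. The blind forecast that the transition state would be early does not hold: the transition state is central.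

Now the charges, atom by atom. At O2 we compare a charge of -0.47 e on O2 at the reactant end of the path with a charge of -0.37 e on O2 at the transition state. At C8, its partner in the new bond, we set a charge of -0.21 e on C8 at the reactant end of the path beside a charge of -0.16 e on C8 at the transition state. At N7 we have a charge of -0.27 e on N7 at the reactant end of the path and a charge of -0.19 e on N7 at the transition state. At C6 we have a charge of -0.19 e on C6 at the reactant end of the path and a charge of -0.22 e on C6 at the transition state. Molecule by molecule, the saddle point has a net charge of 0.00 e on partner A at the transition state and a net charge of 0.00 e on partner B at the transition state.

We are ready for energies, and we fix the convention once: the level is PBE0-D3(BJ)/def2-TZVP//B3LYP-D3(BJ)/def2-SVP in the gas phase and the energies are given in enthalpy, unless something else is named; a barrier is counted from the complex of the two partners. What do the frontier orbitals look like? Partner A has the HOMO of partner A at -7.0 eV at B3LYP-D3(BJ)/def2-SVP and the LUMO of partner A at -1.1 eV at B3LYP-D3(BJ)/def2-SVP. Partner B has the HOMO of partner B at -7.6 eV at B3LYP-D3(BJ)/def2-SVP and the LUMO of partner B at -1.4 eV at B3LYP-D3(BJ)/def2-SVP. Across the two molecules, the gap from the HOMO of partner B to the LUMO of partner A at B3LYP-D3(BJ)/def2-SVP, 6.5 eV, is larger than the gap from the HOMO of partner A to the LUMO of partner B at B3LYP-D3(BJ)/def2-SVP, 5.6 eV.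

Next we write down the balance of the whole step, from one end of the path to the other. The calculation has a reaction energy of -5.9 kcal/mol in enthalpy between the minima at the two ends of the path at PBE0-D3(BJ)/def2-TZVP//B3LYP-D3(BJ)/def2-SVP in the gas phase.

Then we ask what it costs to bend each molecule into its shape at the saddle point, and what the contact between them returns. The 28.4 kcal/mol of electronic energy to distort partner A, the 13.4 kcal/mol of electronic energy to distort partner B and the electronic interaction energy of -23.7 kcal/mol between them add up to the barrier of 18.1 kcal/mol in electronic energy above the separated molecules at B3LYP-D3(BJ)/def2-SVP in the gas phase. Setting the two costs side by side, the electronic distortion energy of partner B at B3LYP-D3(BJ)/def2-SVP in the gas phase, 13.4 kcal/mol, is smaller than that of partner A, 28.4 kcal/mol.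

One number remains on our list, the height of the pass itself. The calculation puts it at a barrier of 26.2 kcal/mol in enthalpy above the complex of the two partners at PBE0-D3(BJ)/def2-TZVP//B3LYP-D3(BJ)/def2-SVP in the gas phase. The blind forecast of 17.0 kcal/mol for the barrier in enthalpy above the complex of the two partners at PBE0-D3(BJ)/def2-TZVP//B3LYP-D3(BJ)/def2-SVP in the gas phase lies 9.2 kcal/mol under the calculated value.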